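`[cH:9]1cc(NC(=O)C2(CC2)C(Nc2ccc(cc2)F)=O)c[c:7]([CH2:4]N(C)C)[c:5]1-[c:3]1[cH:1]ccc2[c:6]1c([NH2:8])n[nH]2`

We start at the bond C5-C3, which joins a benzene ring to the six-membered half of an amino-indazole. Here is the molecule on our board: `[cH:9]1cc(NC(=O)C2(CC2)C(Nc2ccc(cc2)F)=O)c[c:7]([CH2:4]N(C)C)[c:5]1-[c:3]1[cH:1]ccc2[c:6]1c([NH2:8])n[nH]2` What happens here is the passage of two joined aromatic rings through a common plane. Next to the axis, C6 belongs to a fused ring, C1 bears a hydrogen, C7 bears a methylene carbon and C9 bears a hydrogen. The structures and energies were taken from OrbMol v2, a neural network potential.

The forecaster reasoned that the methylene of the dimethylaminomethyl arm on C7 had to squeeze past the lone hydrogen on C1, much as an ortho methyl passes an ortho hydrogen, though the arm could bend out of the plane and swing its amine away. At the other end, the forecaster saw H9 facing C6 and, behind C6, the amino-bearing carbon of the five-membered ring, which brought H9 against the amino nitrogen N8. The five-membered ring splayed that group back a little, the forecaster judged, and this softened the contact compared with a naphthalene, yet the amino group still projected towards the other ring. The whole passage looked to the forecaster like a doubly ortho-substituted biaryl sliding through its favourable flat arrangement, with both rings able to bend and the bond able to stretch, and sterics alone seemed to set most of the barrier. The forecaster also took the starting form to be far from flat, with the amino group stacked over the opposite ring and an amino hydrogen reaching the tertiary amine nitrogen or the benzene face. That attraction was lost in the flat form, the forecaster reasoned, and it added a little to the barrier, while conjugation contributed little at the start.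

Now we turn to the calculation. The potential was fitted to ωB97M-V with def2-TZVPD. The twist about C5-C3 is about 80° in the form it leaves, 10° at the saddle and about 65° in the form it reaches. At the transition state C7 faces C1 and C9 faces C6. The torsion angle C7-C5-C3-C6 is 168° at the transition state. Where C7 passes C1, the nearest approach is H4···H1 at 1.76 Å, and at the transition state, where C9 meets C6, H9···N8 is down to 1.95 Å. At the saddle point the angle C7-C5-C3 comes to 127°; it is 122° in the form it leaves and 122° in the form it reaches. C5-C3 stands at 1.50 Å at the saddle, against 1.49 Å in the form it leaves and 1.49 Å in the form it reaches.

The measure is gas-phase electronic energy, from the first minimum. We read a 21.0 kcal/mol barrier from the profile. The barrier comes from one starting conformer. The end minus the start is 0.6 kcal/mol, too little to call one the lower. A second flat form, C7 beside C6, was left out. We set the forecast beside these figures. For the barrier the forecast was 19.0 kcal/mol, 2.0 kcal/mol too low. For the twist at the start the guess stood at 72°, about 8° too narrow.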